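What changes between the atoms of this step, and how high is its barrier?

Let us take it from the groups on the reacting atoms, which can be read straight off the reaction as drawn: `C/[N:6]=[CH:5]/[O:2][c:3]1ccccn1>>C[N:6]([CH:5]=[O:2])[c:3]1ccccn1`. The step drawn here, read from left to right, is a Chapman rearrangement.

There is one molecule on each side, and both hold the same atoms. On the left, N6 carries a methyl group and is joined by a double bond to C5. C5 carries one hydrogen and a single bond to O2. The other bond of O2 goes to C3, and this is where the ring begins.

The ring is a pyridine ring, six-membered, with five carbons and one nitrogen. C3 stands directly next to the ring nitrogen, and the other four ring carbons each carry one hydrogen. O2, C5 and N6 therefore form a chain of three atoms hanging from C3, with the methyl group on its outer end. As drawn, C3 and N6 are three bonds apart, through O2 and C5.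

One bond forms and one breaks, and two others change their order. C3-N6 forms, joining the ring carbon to the nitrogen at the end of the chain. C3-O2 breaks. O2-C5 rises to a double bond, and C5-N6 drops to a single bond.

What is new in the product is a formyl group on N6, which now also bears the ring through C3 and still carries its methyl group.

Gas phase, electronic energies, barriers from the reactant at its lowest located minimum; the geometries come from B3LYP-D3(BJ)/def2-SVP. The barrier of this step: 40.0 kcal/mol at B3LYP-D3(BJ)/def2-SVP; 39.7 kcal/mol at ωB97M-V/def2-TZVP; the move, -0.3 kcal/mol. In its class, 102 steps computed alike, the same change comes to +0.3 kcal/mol in the median and to between -0.8 kcal/mol and +1.2 kcal/mol in eight of ten: this step lies inside that span. A small median move, +0.3 kcal/mol: on a next step of this class computed alike allow for 1.1 kcal/mol around the barrier at B3LYP-D3(BJ)/def2-SVP with the median added: so near the sum came to the barrier at ωB97M-V/def2-TZVP in eight of ten or more of these steps. On this step itself 40.0 kcal/mol with the median added gives 40.3 kcal/mol, 0.6 kcal/mol from the 39.7 kcal/mol at ωB97M-V/def2-TZVP: within that allowance.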